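Notes to self: an ethyl group on one end of the azide, a methyl and a nitro group on one alkene carbon, and that is all the substitution there is in `CC[N:5]=[N+:8]=[N-:3].C[C:9]([N+](=O)[O-])=[CH2:4]>>CC[N:5]1[N:8]=[N:3][CH2:4][C@@:9]1(C)[N+](=O)[O-]`. The step drawn here, read from left to right, is a 1,3-dipolar cycloaddition of an azide to an alkene.

Start with the azide, `CC[N:5]=[N+:8]=[N-:3]`, a chain of three nitrogens. N5 carries the ethyl group and is drawn with a double bond to N8. N8 is the middle nitrogen, with the formal plus charge, and it has a double bond to N3 as well. N3 is the bare end of the chain, with the formal minus charge.

The alkene, `C[C:9]([N+](=O)[O-])=[CH2:4]`, has its double bond between C9 and C4. C4 is an unsubstituted methylene end with two hydrogens. C9 carries the methyl group and the nitro group, attached through the nitro nitrogen, which has a formal plus charge of its own, with a formal minus charge on one oxygen.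

Between the two sides of the arrow, two bonds form: N5-C9 and N3-C4. The pairing as drawn joins the ethyl-bearing N5 to C9, the carbon with the two groups, and the bare N3 to the methylene end C4. N5-N8 drops to a single bond, and C9-C4 drops to a single bond. N8 and N3 are drawn doubly bonded on both sides of the arrow.

What is new in the product, `CC[N:5]1[N:8]=[N:3][CH2:4][C@@:9]1(C)[N+](=O)[O-]`, is a five-membered ring closed by those two new bonds. The azide's formal charges are gone, N5 now bears three single bonds, and C9 is a ring carbon drawn as a stereocentre, still with its methyl and nitro groups.

Counted from the separated molecules; in this class two molecules meet at the saddle point; all at B3LYP-D3(BJ)/def2-SVP in the gas phase, the geometries and harmonic frequencies too. Vibrations keep half a quantum each even at absolute zero: the zero-point energy; its change on the way to the saddle point goes into the barrier. In electronic energy 9.5 kcal/mol, with zero-point energy 10.6 kcal/mol: this reaction's correction comes to +1.1 kcal/mol. 470 reactions counted for the class: a median correction of +1.1 kcal/mol, four in five between +0.9 kcal/mol and +1.4 kcal/mol. What to try on a further reaction of the class: add 1.1 kcal/mol, allow a margin of 0.3 kcal/mol; at least four cases in five stayed inside that. For this reaction the sum is 10.6 kcal/mol, the computed barrier 10.6 kcal/mol: a gap of 0.0 kcal/mol, inside the margin.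

How often such an estimate holds was counted on some computed cases of the class; for further cases it may hold less often.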